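Notes to self on the addition of dihydrogen to a ketenimine-type chain. Start with the drawing: `CC1([CH:1]=[C:9]=N)CN1`. C1 carries one hydrogen and hangs on the quaternary carbon of a three-membered ring that holds one nitrogen; that same ring carbon bears a methyl group. C9 is the middle atom of the cumulated chain, double-bonded to C1 on one side and to the terminal nitrogen on the other. The partner is `[H][H]`, and the product is `[H]/N=[CH:9]/[CH2:1]C1(C)CN1`.

What must happen, read off the two sides: C1-Ha forms, C9-Hb forms, Ha-Hb breaks, and C1-C9 drops to a single bond. The carbon-nitrogen double bond stays, and the small ring and its methyl group are untouched. At the saddle point the reacting atoms C1, Ha, Hb and C9 form a ring of four atoms.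

Questions to keep in mind. How high is the barrier for this step? How does the number differ when other levels are evaluated as single points on the optimised structures? What does the dispersion term contribute?

Convention for the energies: the level is B3LYP-D3(BJ)/def2-SVP in the gas phase and the energies are given in electronic energy, unless something else is named; a barrier is counted from the separated molecules.

For the climb itself, with the saddle point and the minima on both sides kept as optimised at B3LYP-D3(BJ)/def2-SVP, the barrier in electronic energy above the separated molecules in the gas phase comes to 60.0 kcal/mol at B3LYP-D3(BJ)/def2-SVP, 62.5 kcal/mol at B3LYP/def2-SVP and 65.9 kcal/mol at M06-2X/def2-TZVP.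

Taking the same functional with and without its correction: at B3LYP-D3(BJ)/def2-SVP, in electronic energy, the D3(BJ) dispersion term lowers the barrier, counted from the separated molecules, by 2.5 kcal/mol.

Then the other level, with its own basis set: in electronic energy in the gas phase, the change from B3LYP-D3(BJ)/def2-SVP to M06-2X/def2-TZVP//B3LYP-D3(BJ)/def2-SVP raises the barrier, counted from the separated molecules, by 5.9 kcal/mol.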